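What happens, bond by bond and in energy, in the step `N#C[C:1]1=[CH:2][C@H:7]([SiH3:3])[CH:9]=[CH:5]1>>N#C[C:1]1=[CH:5][C@@H:9]([SiH3:3])[CH:7]=[CH:2]1`? Si3-C9 has to form and Si3-C7 has to break. The step drawn here, read from left to right, is a [1,5]-sigmatropic shift of a silyl group around a cyclopentadiene ring. The two sides of this step are mirror images of one molecule, which a drawing without stereo marks does not show: the step is degenerate. The ring holds five atoms, C1, C2, C7, C9 and C5, with the silyl group on C7 and the cyano group on C1. C7 and C9 are bonded to each other, and C1 is bonded to neither of them. In the drawing, C1-C2 drops to a single bond and C9-C5 drops to a single bond, while C7-C2 rises to a double bond and C5-C1 rises to a double bond.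

The open questions are how long the two silicon-carbon bonds are at the transition state, how far each has come, and how high the barrier is. The optimised structure has lengths of 2.17 Å for Si3-C9 and 2.17 Å for Si3-C7 at the transition state. For comparison, the two ends of the path have Si3-C7 measuring 1.93 Å at the reactant end of the path and Si3-C9 measuring 1.93 Å at the product end of the path. For the next questions, by bond order is meant the Wiberg bond order in the IAO basis, by charge the IAO charge, at B3LYP-D3(BJ)/def2-SVP. The saddle structure carries Si3-C9 with a bond order of 0.41 at the transition state and Si3-C7 with a bond order of 0.41. Si3-C9 stands at 50% of its change in bond order, and Si3-C7 stands at 50% of its change in bond order. Where does this structure lie between reactant and product? The saddle point is central.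

And the four ring bonds? The pair at C2 shows C7-C2 with a bond order of 1.36 at the transition state and C1-C2 with a bond order of 1.37. The pair at C5 shows C5-C1 with a bond order of 1.37 and C9-C5 with a bond order of 1.36. What happens to the charge on Si3, C7 and C9? The path opens with Si3 with a charge of 0.65 e at the reactant end of the path, C7 with a charge of -0.35 e and C9 with a charge of -0.15 e. Then come Si3 with a charge of 0.69 e at the transition state, C7 with a charge of -0.24 e and C9 with a charge of -0.24 e.

How many stages does the path have? The path has a single stage. How high is the climb? For the energies, what follows is electronic energy at ωB97M-V/def2-TZVP on geometries from B3LYP-D3(BJ)/def2-SVP in the gas phase, with each barrier counted from the minimum at the reactant end of the path, wherever nothing else is named. The calculation gives a barrier of 12.0 kcal/mol in electronic energy above the minimum at the reactant end of the path at ωB97M-V/def2-TZVP//B3LYP-D3(BJ)/def2-SVP in the gas phase. Where does the step end? The path closes with a 0.0 kcal/mol reaction energy in electronic energy between the minima at the two ends of the path at ωB97M-V/def2-TZVP//B3LYP-D3(BJ)/def2-SVP in the gas phase.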